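Study note, so I can reread this later. The forecaster could see the structures, the bonds that change, the level and the medium, and it could see no number from the calculation. The reaction as drawn is `c1c2c(oc(n2)-c2ccc(c(c2)Cl)OC(C)C)[n:8]cc1CC(O)=O.[CH3:9][Cl:1]>>c1c(c(cc(-c2oc3[n+:8]([CH3:9])cc(cc3n2)CC(O)=O)c1)Cl)OC(C)C.[Cl-:1]`.

What happens here is a substitution of halide by a pyridine-type ring nitrogen.

Reading the drawing: N8 sits in a six-membered ring fused to a five-membered ring that holds one oxygen and one further nitrogen. The fusion carbon bonded to N8 also carries that ring oxygen. One ring carbon separates N8 from the carbon bearing the acetic acid side chain. The five-membered ring carries a benzene ring with an isopropoxy group and a chlorine, and that chlorine is a different atom from Cl1. On the left stand two neutral molecules; on the right stand a cation with its positive charge on N8 and a chloride anion. N8-C9 forms and C9-Cl1 breaks.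

The forecaster reasoned that the cost of the step should lie almost entirely in separating charge. It expected N8 to be a weak nucleophile, since the fused ring and the nearby oxygen should reduce the availability of its lone pair. It thought the large conjugated system would spread positive charge and partly offset that weakness. It reasoned that bringing two molecules into one should cost free energy on top of the electronic barrier. The forecaster reasoned that chloride must take up much of the charge. It expected C9-Cl1 to be stretched beyond its normal value for that reason. The forecaster expected the forming N8-C9 bond to be well developed at the saddle point.

Now the numbers.

Behind both geometries and energies stands OrbMol v2, which is a neural network potential.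

Barriers count from the separate molecules, in gas-phase free energy (298 K and 1 atm, low modes treated after Grimme), save where noted.

The height comes first: the computation finds a 46.5 kcal/mol barrier. The barrier comes from a single starting conformer.

The blind guess of 41.0 kcal/mol for the barrier was 5.5 kcal/mol too low.

GFN2-xTB gave the Wiberg bond orders and the charges.

Now the geometry, beginning with the bond to Cl1. The chloromethane has a C9-Cl1 length of 1.79 Å at the path's reactant end. The optimised structure of the saddle point has C9-Cl1 at 2.39 Å at the saddle point.

The guess of 2.42 Å for C9-Cl1 proved 0.03 Å too long.

That same structure carries a C9-Cl1 bond order of 0.44, and across the methyl carbon it shows an angle N8-C9-Cl1 of 179° in the transition structure.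

On the nitrogen side, the cation has N8-C9 measuring 1.47 Å at the product end of the path. For the saddle point, the computed values are an N8-C9 bond order of 0.46 in the transition structure and N8-C9 measuring 1.85 Å in the transition state.

The guess of 1.92 Å for N8-C9 turned out 0.07 Å too long. The potential approximates ωB97M-V in def2-TZVPD.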